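Start with the groups on the reacting atoms in `Cc1ccc(/[N:5]=[CH:4]/[O:1][c:3]2ccccc2)cc1>>Cc1ccc([N:5]([CH:4]=[O:1])[c:3]2ccccc2)cc1`: on the left, N5 carries a benzene ring with a methyl group para to the nitrogen, C4 carries one hydrogen, O1 stands between C4 and a phenyl ring, and C3 is the carbon of that phenyl ring bonded to O1. As drawn, from left to right, this step is a Chapman rearrangement.

The molecule on the left is built around a one-carbon centre, C4, with a double bond to N5 and a single bond to O1. The ring carbons next to C3 each carry a hydrogen, and the same goes for the ring carbons flanking the nitrogen-bearing position of the methyl-substituted ring. The molecule on the right is a formamide with two different aryl groups on nitrogen. There, N5 has three carbon partners: C4, C3 and the ring carbon of the methyl-substituted ring. C4 is a formyl carbon, with its hydrogen and a double bond to O1, and O1 has C4 as its one partner. Neither side carries a formal charge.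

On the product side, C3-N5 is the new bond, joining the phenyl ring directly to the nitrogen. C3-O1 breaks, which takes the phenyl ring off the oxygen. O1-C4 rises to a double bond, and C4-N5 drops to a single bond.

Only the level of the energy changes: the geometries are those of B3LYP-D3(BJ)/def2-SVP; by reaction energy is meant the difference between the reactant and the product, each at its lowest located minimum; all energies are electronic energies in the gas phase. At B3LYP/def2-SVP this step's reaction energy is -14.7 kcal/mol; at B3LYP-D3(BJ)/def2-SVP it is -18.0 kcal/mol; that is a shift of -3.3 kcal/mol. Within the class, over 151 counted steps, the median shift is -2.4 kcal/mol and eight of ten fall between -3.4 kcal/mol and -1.7 kcal/mol; this step is among those counted and lies inside that span. For a further step of this class, the class's rule gives its reaction energy at B3LYP-D3(BJ)/def2-SVP as the one at B3LYP/def2-SVP less 2.4 kcal/mol, allowing 1.0 kcal/mol, that span's farthest reach from its median; the margin tells how well the one level can stand in for the other in this class, not how accurate either is. For this step the rule yields -14.7 kcal/mol less 2.4 kcal/mol, that is -17.1 kcal/mol; at B3LYP-D3(BJ)/def2-SVP the calculation gives -18.0 kcal/mol, a gap of 0.9 kcal/mol, inside the margin.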